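The step as drawn is `C[CH:5]=[C:9]=O.CC(C)[CH:3]=[O:7]>>CC(C)[C@H:3]1[C@@H:5](C)[C:9](=O)[O:7]1`. As drawn, from left to right, this step is a [2+2] cycloaddition of a ketene with a carbonyl compound to a beta-lactone. The ketene is methylketene, `C[CH:5]=[C:9]=O`: a methyl group and one hydrogen sit on C5, which is doubly bonded to C9, and C9 carries a doubly bonded oxygen. The carbonyl partner is isobutyraldehyde, `CC(C)[CH:3]=[O:7]`, in which C3 bears one hydrogen and an isopropyl group and is doubly bonded to O7. The product, `CC(C)[C@@H:3]1[O:7][C:9](=O)[C@@H:5]1C`, is one molecule with a four-membered ring of three carbons and one oxygen. Two bonds are new in it: C5-C3 and C9-O7. C5-C9 drops to a single bond, and C3-O7 drops to a single bond. C5 and C3 are neighbouring ring stereocentres, each drawn with a defined configuration; C9, between C5 and O7, is the carbonyl carbon of the ring. By reaction energy is meant the difference between the separate, relaxed molecules of the two sides; the comparison is of electronic energies in the gas phase; one set of geometries, optimised at B3LYP-D3(BJ)/def2-SVP, serves both levels. This step's reaction energy reads -32.5 kcal/mol at M06-2X/def2-TZVP and -34.1 kcal/mol at ωB97M-V/def2-TZVP: the reaction energy shifts by -1.6 kcal/mol. In this class, with 383 steps counted, shifts run from -2.2 kcal/mol to -1.2 kcal/mol in eight cases of ten, with a median of -1.7 kcal/mol; among those counted, this step lies inside that span. For a further step of this class, take 1.7 kcal/mol off the value at M06-2X/def2-TZVP, and the result estimates that step's reaction energy at ωB97M-V/def2-TZVP, with a margin of 0.5 kcal/mol, as far as that span reaches from the median; such a margin covers the move from one level to the other and says nothing of the error left at the second. Worked on this step, -32.5 kcal/mol less 1.7 kcal/mol makes -34.2 kcal/mol, against -34.1 kcal/mol at ωB97M-V/def2-TZVP, a gap of 0.1 kcal/mol, inside the margin.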